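`[CH3:6][OH:7].FC(F)[C:5](C(F)(F)F)=[O:2]>>[CH2:6]=[O:7].FC(F)[C@@H:5](C(F)(F)F)[OH:2]`

`[CH3:6][OH:7].CC(C)C[C:5](C(F)(F)F)=[O:2]>>[CH2:6]=[O:7].CC(C)C[C@@H:5](C(F)(F)F)[OH:2]`

The two reactions shown share their class: either one, taken from left to right as drawn, is an uncatalysed transfer of two hydrogens from an alcohol to a carbonyl group.

One group on C5 separates the two reactions: the difluoromethyl member has a difluoromethyl group there, the isobutyl member an isobutyl group. In each member the left-hand side holds methanol and a trifluoromethyl ketone, with C5 as the carbonyl carbon and O2 as the carbonyl oxygen; the right-hand side holds formaldehyde and a secondary alcohol. The bond changes read alike in both members. The right-hand side has two bonds that the left-hand side lacks, H6-C5 and H7-O2. Two bonds are gone, H6-C6 and O7-H7. C6-O7 rises to a double bond, and C5-O2 drops to a single bond. The changed group stands directly on C5, an atom whose bonds change, on both sides of each reaction. On the left it is attached to the carbonyl carbon; on the right, to the carbon that bears H6 and the hydroxyl oxygen O2. In the difluoromethyl member the attached carbon of the group carries the two fluorines; in the isobutyl member it is a methylene carbon, and the branch with its two methyl groups stands one atom beyond it.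

Two reaction energies within 1.0 kcal/mol of each other are too close to call; otherwise the more negative one is named as the lower; what is compared throughout is the electronic reaction energy at B3LYP-D3(BJ)/def2-SVP; structures are not part of the comparison: reactants and products are the gas-phase ones in both media; both reaction energies are defined alike: the difference between the separate, relaxed molecules of the two sides, with the left-hand side subtracted.

In the gas phase the reaction energy of the difluoromethyl member is -7.7 kcal/mol and that of the isobutyl member 0.4 kcal/mol; the difference comes to 8.1 kcal/mol, and the lower value belongs to the difluoromethyl member.

The difluoromethyl member's reaction energy in a conductor-like polarizable continuum model of toluene amounts to -8.0 kcal/mol, the isobutyl member's to 0.2 kcal/mol; the difference comes to 8.2 kcal/mol, and the lower value belongs to the difluoromethyl member.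

Run the isobutyl member's reaction forwards and the difluoromethyl member's backwards, on paper: the energy of that exchange is the isobutyl member's reaction energy less the difluoromethyl member's.

The difluoromethyl member's reaction energy shifts by -0.3 kcal/mol between the gas phase and the conductor-like model of toluene; the isobutyl member's shifts by -0.2 kcal/mol; the difference between the two changes by 0.1 kcal/mol, from +8.1 kcal/mol to +8.2 kcal/mol.

In this class, where 242 pairs of 215 reactions are counted, signs aside, the median is 0.5 kcal/mol for a reaction energy's shift and 0.3 kcal/mol for a difference's change, and 0.6 kcal/mol bounds the change in eight pairs out of ten; ranking is possible in the gas phase for 153 pairs: in the conductor-like model of toluene the ranking comes out the same in 146, opposite in none, too close to call in 7; this pair was itself counted.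

In the case of one more pair from this class, take the difference in the conductor-like model of toluene to be its value in the gas phase: within 0.6 kcal/mol of that value eight times out of ten; in 146 of the 153 ranked pairs the lower member stays the same; one reaction energy alone shifts by 0.5 kcal/mol in the median, more than the 0.3 kcal/mol of a difference but short of double; the accuracy of the continuum model is not what these counts test.

For this pair the rule is off by 0.1 kcal/mol, a miss within the 0.6 kcal/mol that covers eight pairs in ten; the ranking is the same both times: the difluoromethyl member lies lower in the gas phase and in the conductor-like model of toluene.

How often such an estimate holds was counted on some computed cases of the class; for further cases it may hold less often.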